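Look at the drawing, and at which groups sit on the reacting atoms: `CC[N:6]=[N+:9]=[N-:8].COCC[C:5]#[CH:7]>>CC[n:6]1[n:9][n:8][cH:7][c:5]1CCOC`. As drawn, from left to right, this step is a 1,3-dipolar cycloaddition of an azide to an alkyne. What does the azide carry? An ethyl group on N6, the nitrogen at one end of the chain N6, N9, N8. N9, in the middle, bears the formal positive charge, and N8, at the other end, bears the formal negative charge. And the alkyne? Its triple bond joins C5 and C7. C5 carries a methoxyethyl chain, with two methylene carbons between C5 and the ether oxygen, and C7 carries a hydrogen. Which new bonds does the drawing ask of you? Two of them: N6-C5 forms, and N8-C7 forms. Where do the groups end up? The product is a triazole, a five-membered ring of N6, N9, N8, C7 and C5, and you find the ethyl group and the methoxyethyl chain on the neighbouring ring atoms N6 and C5. Barriers are told in electronic energy, at B3LYP-D3(BJ)/def2-SVP; the zero of every barrier is the separated molecules; nothing was optimised in a solvent model: the gas-phase geometries are kept, and the energy in such a model is computed on them as they are. This step's barrier stands at 16.0 kcal/mol in a conductor-like polarizable continuum model of acetonitrile and at 15.1 kcal/mol in the SMD (solvation model based on density) continuum model of acetonitrile, a shift of -0.9 kcal/mol with the change of model. With 465 steps of this class counted, the shift of the barrier has -1.1 kcal/mol as its median and -1.3 kcal/mol to -0.8 kcal/mol as the span of eight in ten; this step is one of the counted; it lies within that span. Turning to a further step of this class, the barrier in the conductor-like model of acetonitrile less 1.1 kcal/mol serves as the estimate of the one in the SMD model of acetonitrile, in most cases within 0.3 kcal/mol, the farthest that the span runs from its median; the margin is on the shift alone, not on how true either model is. Taking this step as the case, 16.0 kcal/mol less 1.1 kcal/mol is 14.9 kcal/mol; computed in the SMD model of acetonitrile, the barrier is 15.1 kcal/mol, and that leaves 0.2 kcal/mol, inside the margin; with nothing taken off the gap would be 0.9 kcal/mol.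

How often such an estimate holds was counted on some computed cases of the class; for further cases it may hold less often.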